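`CC(C)/[CH:5]=[S+:6]/[O-:8].FC(F)(F)[C:9]#[CH:3]>>CC(C)[C@H:5]1[S:6][O:8][C:9](C(F)(F)F)=[CH:3]1`

`C1COC(/[CH:5]=[S+:6]/[O-:8])O1.FC(F)(F)[C:9]#[CH:3]>>FC(F)(F)[C:9]1=[CH:3][C@H:5](C2OCCO2)[S:6][O:8]1`

One class holds both reactions shown: taken from left to right as drawn, either one is a 1,3-dipolar cycloaddition of a sulfine (a thiocarbonyl oxide) to an alkyne.

One group is changed between the two structures: the substituent on C5, isopropyl in the isopropyl member, 1,3-dioxolan-2-yl in the 1,3-dioxolan-2-yl member. Left-hand side, both members: a sulfine and the same alkyne. In the sulfine, C5 is double-bonded to S6, which carries a formal plus charge, and S6 is bonded to O8, which carries a formal minus charge. The alkyne has a triple bond C3-C9, with a hydrogen on C3 and a trifluoromethyl group on C9. Right-hand side: one neutral five-membered ring, running C5, S6, O8, C9, C3 and back to C5. The bond changes are the same in both members. Two new bonds close the ring: C5-C3 forms and O8-C9 forms. C5-S6 drops to a single bond, and C3-C9 is a double bond on the right. No bond is gone outright; the formal charges on S6 and O8 are. The changed group sits directly on C5, an atom whose bonds change, on both sides. It is attached through its central carbon in the isopropyl member and through the carbon between the two oxygens in the 1,3-dioxolan-2-yl member; those oxygens stand two bonds from C5.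

A reaction energy is, for both members, the difference between the separate, relaxed molecules of the two sides, left-hand side subtracted from right-hand side; only the level changes; the reaction energies stay electronic and in the gas phase; two reaction energies within 1.0 kcal/mol of each other are too close to call; otherwise the more negative one is named as the lower; the structures of reactants and products were optimised once, at B3LYP-D3(BJ)/def2-SVP, and both levels use them.

At B3LYP-D3(BJ)/def2-SVP the reaction energy of the isopropyl member is -70.5 kcal/mol and that of the 1,3-dioxolan-2-yl member -73.3 kcal/mol: a difference of 2.8 kcal/mol, and the 1,3-dioxolan-2-yl member lies lower.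

For the reaction energy at B3LYP-D3(BJ)/def2-TZVP the calculation returns -50.7 kcal/mol for the isopropyl member and -53.9 kcal/mol for the 1,3-dioxolan-2-yl member: a difference of 3.2 kcal/mol, and the 1,3-dioxolan-2-yl member lies lower.

The difference, the 1,3-dioxolan-2-yl member's reaction energy less the isopropyl member's, is itself a reaction energy: that of a formal exchange, the 1,3-dioxolan-2-yl member's reaction run forwards and the isopropyl member's run backwards.

From B3LYP-D3(BJ)/def2-SVP to B3LYP-D3(BJ)/def2-TZVP, +19.8 kcal/mol is the shift of the isopropyl member's reaction energy and +19.4 kcal/mol that of the 1,3-dioxolan-2-yl member's; the difference between the two changes by 0.4 kcal/mol, from -2.8 kcal/mol to -3.2 kcal/mol.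

In this class, where 566 pairs of 461 reactions are counted, a reaction energy shifts by 18.9 kcal/mol in the median, a difference by 0.6 kcal/mol (sizes only); eight in ten differences change by 1.3 kcal/mol at most; of 435 pairs with a lower member at B3LYP-D3(BJ)/def2-SVP, that member is still the lower at B3LYP-D3(BJ)/def2-TZVP in 389, the other one in none, and the call is too close in 46; this pair is part of that count.

If the pair is a new one of this class, the difference at B3LYP-D3(BJ)/def2-SVP serves as the estimate at B3LYP-D3(BJ)/def2-TZVP, to within 1.3 kcal/mol eight times out of ten; of the 435 ranked pairs the ranking survives in 389; one reaction energy alone shifts by 18.9 kcal/mol in the median, at least double the 0.6 kcal/mol of a difference; the 1.3 kcal/mol reflects how the differences scatter, not how accurate either level is.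

This pair's own difference changes by 0.4 kcal/mol between the two settings, within the rule's 1.3 kcal/mol; the ranking is the same both times: the 1,3-dioxolan-2-yl member lies lower at B3LYP-D3(BJ)/def2-SVP and at B3LYP-D3(BJ)/def2-TZVP.

How often such an estimate holds was counted on some computed cases of the class; for further cases it may hold less often.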